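`CO[C:7](=[CH2:3])[O:6][CH2:4][C:8]#[C:2]c1ccc(F)cc1`

What does having a 4-fluorophenyl ring on C2, in place of a benzyl group, do to the barrier of this rearrangement?

Start with what the drawing shows: `CO[C:7](=[CH2:3])[O:6][CH2:4][C:8]#[C:2]c1ccc(F)cc1>>CO[C:7]([CH2:3][C:2](c1ccc(F)cc1)=[C:8]=[CH2:4])=[O:6]`. This is the 4-fluorophenyl member, and its ring sits directly on C2. The benzyl member, `[CH2:3]=[C:7](OC)[O:6][CH2:4][C:8]#[C:2]Cc1ccccc1`, has a methylene between C2 and its phenyl ring. The group on C2 is the one difference between the two molecules. C2 is an atom that gains a bond: C3-C2 forms, O6-C4 breaks, C3-C7 drops to a single bond, O6-C7 rises to a double bond, and the alkyne becomes an allene. At the transition state the reacting atoms form a ring of six atoms.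

From these structures, what might one anticipate? The forecaster reasoned that a ring bonded directly to C2 could conjugate with the developing allene. It reasoned that a benzyl ring would stand too far away to take part. The forecaster judged that this conjugation would be worth more at the transition state than in the alkyne of the reactant. The forecaster concluded that the 4-fluorophenyl member would have the lower barrier and guessed the size of the gap.

Unless something else is named, an energy here is an electronic energy at ωB97M-V/def2-TZVP on geometries from B3LYP-D3(BJ)/def2-SVP in the gas phase and a barrier is counted from the minimum at the reactant end of the path. The blind forecast that the 4-fluorophenyl member would have the lower barrier does not hold: the barrier in electronic energy above the minimum at the reactant end of the path at ωB97M-V/def2-TZVP//B3LYP-D3(BJ)/def2-SVP in the gas phase for the 4-fluorophenyl member, 23.6 kcal/mol, is higher than that for the benzyl member, 21.9 kcal/mol. On the size of the gap, the blind forecast of 2.0 kcal/mol for the gap by which the 4-fluorophenyl member would lie below the other, both barriers taken in electronic energy above the minimum at the reactant end of the path at ωB97M-V/def2-TZVP//B3LYP-D3(BJ)/def2-SVP in the gas phase, came out 3.7 kcal/mol too large. In terms of the one change at C2, the barrier in electronic energy above the minimum at the reactant end of the path at ωB97M-V/def2-TZVP//B3LYP-D3(BJ)/def2-SVP in the gas phase of the 4-fluorophenyl member lies 1.7 kcal/mol above that of the benzyl member.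

Now look at the two transition states, one bond at a time. The group stands on C2. The bond to ask about next is C3-C2. In the calculation, C3-C2 at the transition state of the 4-fluorophenyl member, 2.35 Å, is longer than that bond at the transition state of the benzyl member, 2.30 Å. Then comes the breaking bond, where O6-C4 at the transition state of the 4-fluorophenyl member, 1.80 Å, is longer than that bond at the transition state of the benzyl member, 1.75 Å.

To say how far each bond has come, we need a scale: bond orders are Wiberg bond orders in the IAO basis, at B3LYP-D3(BJ)/def2-SVP. At the transition state of the 4-fluorophenyl member, O6-C4 is further along than C3-C2. Across the pair, the two members are about the same in the share of its change in bond order that C3-C2 has made and the share of its change in bond order that O6-C4 has made, all at the transition state. On the position along the path, the transition state is early in both members.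

The step ends at the allene `C=C=C(CC(=O)OC)c1ccc(F)cc1` and its benzyl counterpart `C=C=C(CC(=O)OC)Cc1ccccc1`. At that end, the reaction energy in electronic energy between the minima at the two ends of the path at ωB97M-V/def2-TZVP//B3LYP-D3(BJ)/def2-SVP in the gas phase for the 4-fluorophenyl member, -40.0 kcal/mol, is higher than that for the benzyl member, -41.1 kcal/mol.

Finally, take a second reading of the barriers. The 4-fluorophenyl member has a barrier for the 4-fluorophenyl member of 18.7 kcal/mol in electronic energy above the minimum at the reactant end of the path at B3LYP-D3(BJ)/def2-SVP in the gas phase. The benzyl member has a barrier for the benzyl member of 17.2 kcal/mol in electronic energy above the minimum at the reactant end of the path at B3LYP-D3(BJ)/def2-SVP in the gas phase.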